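`C[CH:7](C)/[N+:9](=C/O)[O-:1]`

Notes on the reacting atoms as drawn: N9 carries a formal positive charge and has three neighbours, namely O1, the isopropyl group through its central carbon C7, and a carbon joined to it by a double bond. O1 is bonded to N9 alone and carries the formal negative charge. C7 bears two methyl groups and one hydrogen. The double-bonded carbon bears one hydrogen and a hydroxy group. The step as drawn: `C[CH:7](C)/[N+:9](=C/O)[O-:1]>>C[CH:7](C)[O:1]/[N:9]=C\O`. The class of this step gathers steps that start from one molecule, drawn from a public data set and recomputed alike, in each of which, as here, a carbon-oxygen bond forms and a carbon-nitrogen bond breaks. The sorting looks at the changing bonds and at which of them share an atom, at nothing beyond in the molecule; the members hold up to 10 non-hydrogen atoms.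

One molecule on each side, with the same atoms, and no ring on either side as drawn. C7-N9 breaks and C7-O1 forms. Both changing bonds share C7, so C7, N9 and O1 make up the reacting set. Read off the drawing, the isopropyl group shifts between two neighbouring atoms, from the nitrogen to the oxygen attached to it. New in the product is the C7-O1 bond: O1 now bears C7 and N9, N9 bears O1 and the double-bonded carbon, and neither O1 nor N9 carries a formal charge.

Both barriers are electronic energies in the gas phase, counted from the minimum at the reactant end of the path, on geometries from B3LYP-D3(BJ)/def2-SVP. From B3LYP-D3(BJ)/def2-SVP to ωB97M-V/def2-TZVP this step's barrier goes from 65.9 kcal/mol to 64.8 kcal/mol: by -1.1 kcal/mol. Eight of ten of the 145 steps of its class computed alike show a move between -2.4 kcal/mol and +2.8 kcal/mol, with a median of +0.6 kcal/mol: this step lies inside that span. The class moves by +0.6 kcal/mol in the median, by less than its allowance; on a single step the median may help or not; for a next step of this class computed alike, add the class's median to its barrier at B3LYP-D3(BJ)/def2-SVP and allow 3.0 kcal/mol either way for the barrier at ωB97M-V/def2-TZVP: eight of ten or more of the counted steps lay inside. With nothing added this step's barriers at B3LYP-D3(BJ)/def2-SVP and at ωB97M-V/def2-TZVP lie 1.1 kcal/mol apart; the class's median added gives a sum of 66.5 kcal/mol, 1.7 kcal/mol away: within the allowance; here the barrier at B3LYP-D3(BJ)/def2-SVP taken as it is lies nearer than the sum. The 145 steps counted include this step.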